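On seeing `C[C:1]([NH2:3])=O` beside `C/[N:6]=[N:9]/N`, the forecaster pictured a four-centre exchange in which all the bonding changes would have to be accommodated in one small ring. The drawn structures fix the bookkeeping. In the reactants C1 carries a methyl group, the carbonyl oxygen and the amino nitrogen N3, while N6 bears a methyl group and is doubly bonded to N9, which bears an amino group. In the product `C[C:1](=O)[N:6](C)[N:9](N)[NH2:3]` the bond N6-C1 forms, the bond N9-N3 forms, the bond C1-N3 breaks, and N9-N6 drops to a single bond. The four atoms C1, N3, N9 and N6 make up the ring of the transition state.

The forecaster reasoned that orbital overlap around so small a ring would be poor. It reasoned that the amide carbon-nitrogen bond would be costly to break, since the nitrogen lone pair was thought to be delocalised into the carbonyl group. The forecaster judged the methyl and amino groups on the azo unit to be weak donors that would help only slightly, though it was mistaken in counting the amino group, a strong pi donor, as weak. It argued that an amide bond and a pi bond would be exchanged for two ordinary single bonds (a mistake, since the new N6-C1 bond is itself an amide bond), so on its view the product should lie above the reactants and the barrier should be large. Because the step was expected to cost energy, the forecaster concluded that the transition state should be late. In that picture C1-N3 would be well stretched, and N9-N3 would be substantially formed.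

Now the geometry of the saddle point, where the calculation gives N6-C1 at 1.50 Å and N9-N3 at 2.22 Å and C1-N3 at 2.11 Å at the transition state. A word on definitions comes next: the bond orders are of Wiberg's kind, in the IAO basis and the charges are IAO charges, at B3LYP-D3(BJ)/def2-SVP on the data set's geometries. For the two forming bonds, the bond order of N6-C1 at the transition state, 0.89, is larger than that of N9-N3, 0.38. The breaking bond shows a C1-N3 bond order of 0.35 at the transition state, and the azo unit shows an N9-N6 bond order of 1.22. On how much of its change each forming bond has made: N6-C1 stands at 73% of its change in bond order, and N9-N3 stands at 37% of its change in bond order. For the breaking bond, C1-N3 stands at 71% of its change in bond order. Over the set, on average the three forming and breaking bonds stand at 61% of their change in bond order. The charges at the departing amino group and its carbon are worth noting: the calculation gives N3 with a charge of -0.72 e and C1 with a charge of 0.44 e.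

The energies need a convention: unless something else is named, an energy here is an electronic energy at B3LYP-D3/TZVP in the gas phase, and a barrier is counted from the separate reactants, each as the data set optimised it on its own. The RGD1 data set gives the energies, at B3LYP-D3/TZVP; ours, on the set's geometries, are the bond orders and charges, at B3LYP-D3(BJ)/def2-SVP; the set assigned the saddle point to this reaction with a trained classifier, and it reports no path followed from it at a DFT level. For the forward direction the calculation gives a 67.7 kcal/mol barrier in electronic energy at B3LYP-D3/TZVP in the gas phase (above the separate reactants, each as the data set optimised it on its own). Between the two sides it gives a 22.7 kcal/mol reaction energy in electronic energy at B3LYP-D3/TZVP in the gas phase (between the molecules of the two sides, each as the data set optimised it on its own). For the way back it gives a reverse barrier in electronic energy at B3LYP-D3/TZVP in the gas phase (above the product as the data set optimised it on its own) that comes to 45.1 kcal/mol.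

The verdicts can be taken item by item. On the barrier: the blind forecast of 42.0 kcal/mol for the barrier in electronic energy at B3LYP-D3/TZVP in the gas phase (above the separate reactants, each as the data set optimised it on its own) came out 25.7 kcal/mol too low. On the character of the saddle point: the blind forecast that the transition state would be late holds: the transition state is late. On the breaking bond: the blind forecast of 2.00 Å for C1-N3 at the transition state came out 0.11 Å too short, which counts as a hit. On the nitrogen-nitrogen contact: the forecast of 1.80 Å for N9-N3 came out 0.42 Å too short.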